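Let us start with what is drawn on the board. The diene is `N#C[C:2]([CH:4]=[CH2:7])=[CH2:1]`: a cyano group sits on the inner carbon C2, and the two ends, C1 and C7, are plain methylene carbons. C1 is the end bonded directly to C2, whereas C7 is joined to C2 through C4. The dienophile is `C/[CH:9]=[CH:8]/C#N`: its reacting carbon C8 carries a cyano group, and C9 carries a methyl group.

Now the fork. In the two meta paths C7-C9 forms and C1-C8 forms, which gives `C[C@H:9]1[CH2:7][CH:4]=[C:2](C#N)[CH2:1][C@@H:8]1C#N` by the endo meta path and `C[C@@H:9]1[CH2:7][CH:4]=[C:2](C#N)[CH2:1][C@H:8]1C#N` by the exo meta path. In the two para paths the dienophile is turned round: C7-C8 forms and C1-C9 forms, which gives `C[C@H:9]1[CH2:1][C:2](C#N)=[CH:4][CH2:7][C@@H:8]1C#N` by the exo para path and `C[C@@H:9]1[CH2:1][C:2](C#N)=[CH:4][CH2:7][C@H:8]1C#N` by the endo para path. The meta products are drawn as mirror images of each other, as are the para products, but the hand drawn is arbitrary: each path gives both enantiomers. In each path C4-C2 rises to a double bond while C1-C2, C4-C7 and C8-C9 drop to single bonds, and the reacting atoms form a ring of six atoms at the transition state.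

What would one say from the structures alone? The forecaster reasoned that two partners each bearing a cyano group would be a mismatched pair, and that one new bond would run ahead of the other. It reasoned that in the para paths the leftover radical character would rest next to a cyano group on both partners. In the meta paths, the forecaster thought, that character on the dienophile would fall on the carbon with only the methyl group, which should help less. The forecaster judged that para would therefore come below meta. Within each regiochemistry the forecaster expected that endo would come below exo, by a margin that should be smaller than the gap between para and meta.

Before any energy goes on the board we fix the convention: unless something else is named, an energy here is an electronic energy at ωB97M-V/def2-TZVP on geometries from B3LYP-D3(BJ)/def2-SVP in the gas phase, and a barrier is counted from the separated molecules. On the ranking, the blind forecast that the barriers would rise in the order the endo para path, the exo para path, the endo meta path and the exo meta path does not hold: in rising order of the barrier in electronic energy above the separated molecules at ωB97M-V/def2-TZVP//B3LYP-D3(BJ)/def2-SVP in the gas phase: the exo para path, 19.9 kcal/mol, and the exo meta path, 20.1 kcal/mol, about the same; the endo para path, 22.0 kcal/mol, and the endo meta path, 22.8 kcal/mol, about the same.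

Let us walk to each saddle point in turn, and note that the bond orders are of Wiberg's kind, in the IAO basis, at B3LYP-D3(BJ)/def2-SVP. In the endo meta geometry, C1-C8 at the transition state of the endo meta path, 2.29 Å, is longer than C7-C9, 2.25 Å. By bond order, C7-C9 has made 35% of its change in bond order at the transition state of the endo meta path, and C1-C8 has made 33% of its change in bond order. The calculation's reading is that at the transition state of the endo meta path, C7-C9 and C1-C8 are about equally far along.

Next the exo para path, where C7-C8 at the transition state of the exo para path, 2.47 Å, is longer than C1-C9, 2.09 Å. Here C7-C8 has made 28% of its change in bond order at the transition state of the exo para path, while C1-C9 has made 45% of its change in bond order. Accordingly, at the transition state of the exo para path, C7-C8 is less advanced than C1-C9.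

For the exo meta path, C1-C8 at the transition state of the exo meta path, 2.33 Å, is longer than C7-C9, 2.20 Å. As to the sequence there, C7-C9 and C1-C8 are about equally far along at the transition state of the exo meta path.

The endo para path remains, and in its optimised structure C1-C9 at the transition state of the endo para path, 2.14 Å, is shorter than C7-C8, 2.42 Å. Its bond orders say that C7-C8 has made 27% of its change in bond order at the transition state of the endo para path, and that C1-C9 has made 42% of its change in bond order.

Where along the way do these saddle points lie? Across the board, the transition state is early in all four paths.

How do the product sides compare? The four come out in rising order of the reaction energy in electronic energy between the separate, relaxed molecules of the two sides at ωB97M-V/def2-TZVP//B3LYP-D3(BJ)/def2-SVP in the gas phase: the endo para path, -46.8 kcal/mol, and the exo para path, -46.8 kcal/mol, and the endo meta path, -46.5 kcal/mol, and the exo meta path, -46.5 kcal/mol, about the same.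

Now the gaps between the barriers. Against the exo para path, the barrier in electronic energy above the separated molecules at ωB97M-V/def2-TZVP//B3LYP-D3(BJ)/def2-SVP in the gas phase of the endo para path lies 2.1 kcal/mol above that of the exo para path. Likewise, the barrier in electronic energy above the separated molecules at ωB97M-V/def2-TZVP//B3LYP-D3(BJ)/def2-SVP in the gas phase of the endo meta path lies 2.9 kcal/mol above that of the exo para path. For the two exo paths, the barrier in electronic energy above the separated molecules at ωB97M-V/def2-TZVP//B3LYP-D3(BJ)/def2-SVP in the gas phase of the exo para path and that of the exo meta path lie 0.2 kcal/mol apart, which counts as about the same. We leave the verdict as the calculation has it: the exo para path and the exo meta path lie too close to name a winner.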